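`Fc1cc(F)cc([C@H:3]([CH2:1][CH:2]=[CH2:5])[CH:8]=[CH2:7])c1`

Bonds before anything else. C5-C7 forms. C1-C3 breaks. That is the whole ledger of made and broken bonds, one of each.

I start from `Fc1cc(F)cc([C@H:3]([CH2:1][CH:2]=[CH2:5])[CH:8]=[CH2:7])c1`. C3 carries the difluorophenyl ring, an allyl arm and a vinyl arm. The allyl arm runs C1, C2, C5. The vinyl arm runs C8, C7. The two free methylene ends are C5 and C7, and they join.

Now the double bonds. C5-C2 drops to a single bond. C2-C1 rises to a double bond. C8-C7 drops to a single bond. C3-C8 rises to a double bond. I end at `Fc1cc(F)cc(/[CH:3]=[CH:8]/[CH2:7][CH2:5][CH:2]=[CH2:1])c1`, where the C3-C8 double bond stands next to the aryl ring.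

I trace the reacting atoms: C3, C1, C2, C5, C7, C8, and back to C3. At the saddle point they form a ring of six atoms, and its shape is a chair.

The geometry was found at B3LYP-D3(BJ)/def2-SVP in the gas phase. The two other levels are single points on the optimised structures.

What is open? How high is the barrier? What does each of the other levels do to it?

I fix the convention: energies are given in electronic energy at B3LYP-D3(BJ)/def2-SVP in the gas phase, unless something else is named, and a barrier is counted from the reactant at its lowest located minimum.

Shifts come before absolute values. I take one single-point level to begin with: set against B3LYP-D3(BJ)/def2-SVP, PBE0-D3(BJ)/def2-TZVP//B3LYP-D3(BJ)/def2-SVP raises the barrier, counted from the reactant at its lowest located minimum, by 1.7 kcal/mol, both in electronic energy in the gas phase. Then the other: set against B3LYP-D3(BJ)/def2-SVP, ωB97M-V/def2-TZVP//B3LYP-D3(BJ)/def2-SVP raises the barrier, counted from the reactant at its lowest located minimum, by 7.6 kcal/mol, both in electronic energy in the gas phase.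

Now the barriers themselves, in that order of levels. The geometry's own level yields a barrier of 27.9 kcal/mol in electronic energy above the reactant at its lowest located minimum at B3LYP-D3(BJ)/def2-SVP in the gas phase. Next I note a barrier of 29.6 kcal/mol in electronic energy above the reactant at its lowest located minimum at PBE0-D3(BJ)/def2-TZVP//B3LYP-D3(BJ)/def2-SVP in the gas phase. The third entry is a barrier of 35.4 kcal/mol in electronic energy above the reactant at its lowest located minimum at ωB97M-V/def2-TZVP//B3LYP-D3(BJ)/def2-SVP in the gas phase.

What about the two sides of the step? In the same order, I write down a reaction energy in electronic energy between the separate, relaxed molecules of the two sides at B3LYP-D3(BJ)/def2-SVP in the gas phase that comes to -5.8 kcal/mol. Then comes a reaction energy in electronic energy between the separate, relaxed molecules of the two sides at PBE0-D3(BJ)/def2-TZVP//B3LYP-D3(BJ)/def2-SVP in the gas phase that comes to -5.4 kcal/mol. The list closes with a reaction energy in electronic energy between the separate, relaxed molecules of the two sides at ωB97M-V/def2-TZVP//B3LYP-D3(BJ)/def2-SVP in the gas phase that comes to -3.4 kcal/mol.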